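`Fc1c(F)c(F)c([CH2:3][C:4]Cl)c(F)c1F`

For the reaction below, which bonds change between which atoms, how far and which way is the barrier corrected, and what margin applies to a further reaction of the class?

C3 is a methylene carbon that bears the pentafluorophenyl ring, and its neighbour C4 bears chlorine: `Fc1c(F)c(F)c([CH2:3][C:4]Cl)c(F)c1F>>Fc1c(F)c(F)c(/[CH:3]=[CH:4]/Cl)c(F)c1F`.

As drawn, from left to right, this step is a 1,2-shift of hydrogen in a singlet carbene.

The reactant is a neutral molecule with a side chain of two carbons on a benzene ring. That ring has six carbons: five carry a fluorine atom each, and the sixth carries the side chain. Both ring carbons next to the sixth are among the five. No atom of the molecule is drawn with a formal charge.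

C3 is the side-chain carbon joined to the ring. It has four neighbours: the ring carbon, C4, H3 and a second hydrogen that carries no label. C4 is the end of the chain and the carbene carbon. It has two neighbours, C3 and chlorine, and bears no hydrogen. Both hydrogens of the side chain therefore stand on C3 in the reactant.

H3 moves from C3 to its neighbour C4. The H3-C3 bond breaks and the H3-C4 bond forms in the same step. C3-C4, a single bond in the reactant, rises to a double bond. The bond from C3 to the ring, the bond from C4 to chlorine, the second hydrogen on C3 and the ring with its five fluorines all stay as drawn. No atom enters or leaves: reactant and product are isomers.

The product is an alkene: C3 now bears the ring and one hydrogen, C4 now bears chlorine and the former H3, and the ring and chlorine stand trans across the new double bond.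

In this class one molecule passes through the saddle point; level, geometries and harmonic frequencies: B3LYP-D3(BJ)/def2-SVP, gas phase; both barriers count from the reactant at its lowest located minimum. Vibrations keep half a quantum each even at absolute zero: the zero-point energy; its change on the way to the saddle point goes into the barrier. The barrier goes from 15.0 kcal/mol in electronic energy to 12.8 kcal/mol with zero-point energy: by -2.2 kcal/mol. 117 reactions of the class are counted: their median correction is -2.0 kcal/mol, and four of five run from -2.6 kcal/mol to -1.6 kcal/mol. Among these reactions a correction of -2.0 kcal/mol brought the electronic barrier to the one with zero-point energy, within a margin of 0.6 kcal/mol, in at least four cases in five. Here: 13.0 kcal/mol with the median correction, 12.8 kcal/mol by the calculation: 0.2 kcal/mol apart, inside the margin.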